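`C[CH:7]=[CH2:6].C[C:4](=[O:8])[O:10][OH:9]>>C[C@@H:7]1[CH2:6][O:9]1.C[C:4]([OH:8])=[O:10]`

`[CH2:6]=[CH2:7].C[C:4](=[O:8])[O:10][OH:9]>>[CH2:6]1[CH2:7][O:9]1.C[C:4]([OH:8])=[O:10]`

Taken from left to right as drawn, each of the two reactions is an epoxidation of an alkene by a peracid (the Prilezhaev reaction).

The methyl member and the hydrogen member have the same peracid on the left-hand side, with C4 double-bonded to O8 and single-bonded to O10, and with O10 carrying O9 and then H9 as a chain. Beside it stands an alkene, C6 double-bonded to C7. On the right-hand side of each stand an epoxide, a three-membered ring of C6, C7 and O9, and a carboxylic acid. The new bonds are C6-O9, C7-O9 and H9-O8; O9-H9 and O9-O10 are gone. C6-C7 drops to a single bond, as does C4-O8, and O10-C4 rises to a double bond. The one group changed stands on C7: a methyl group in the methyl member, a hydrogen atom in the hydrogen member. On each side it sits directly on an atom whose bonds change, an alkene carbon on the left-hand side and a ring carbon on the right-hand side.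

The reaction energies compared are electronic ones, for the gas phase; two reaction energies within 1.0 kcal/mol of each other are too close to call; otherwise the more negative one is named as the lower; a reaction energy is, for both members, the difference between the separate, relaxed molecules of the two sides, left-hand side subtracted from right-hand side; the structures of reactants and products were optimised once, at B3LYP-D3(BJ)/def2-SVP, and both levels use them.

Taken at B3LYP-D3(BJ)/def2-SVP, the reaction energy is -47.9 kcal/mol in the methyl member's case and -46.1 kcal/mol in the hydrogen member's: a difference of 1.8 kcal/mol, and the methyl member lies lower.

For the reaction energy at ωB97M-V/def2-TZVP the calculation returns -49.7 kcal/mol for the methyl member and -47.8 kcal/mol for the hydrogen member, so that the methyl member lies 1.9 kcal/mol lower.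

On paper, the hydrogen member's reaction forwards and the methyl member's backwards add up to an exchange, whose energy is the hydrogen member's reaction energy less the methyl member's.

The methyl member's reaction energy shifts by -1.8 kcal/mol between B3LYP-D3(BJ)/def2-SVP and ωB97M-V/def2-TZVP; the hydrogen member's shifts by -1.7 kcal/mol: the difference goes from +1.8 kcal/mol to +1.9 kcal/mol, a change of 0.1 kcal/mol.

For 756 counted pairs from 492 reactions of the class, the median sizes are 1.8 kcal/mol for the shift of a reaction energy and 0.2 kcal/mol for the change of a difference; in eight pairs out of ten the change stays at 0.5 kcal/mol or less; 418 pairs can be ranked at B3LYP-D3(BJ)/def2-SVP, and at ωB97M-V/def2-TZVP the ranking is unchanged in 390, reversed in none and lost, as too close, in 28; this pair is one of the pairs counted for the class.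

For a pair of the class that was not counted, take the difference at ωB97M-V/def2-TZVP to be its value at B3LYP-D3(BJ)/def2-SVP: within 0.5 kcal/mol of that value eight times out of ten; the lower member stays the lower in 390 of 418 pairs that can be ranked; a difference changes by 0.2 kcal/mol in the median, a reaction energy on its own shifts by 1.8 kcal/mol: at least twice as much; the 0.5 kcal/mol reflects how the differences scatter, not how accurate either level is.

Held against that rule, this pair's difference changes by 0.1 kcal/mol, within the rule's 0.5 kcal/mol; and the methyl member keeps the lower reaction energy from B3LYP-D3(BJ)/def2-SVP to ωB97M-V/def2-TZVP.

How often such an estimate holds was counted on some computed cases of the class; for further cases it may hold less often.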